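What is the barrier of this step, and how far does its number move with the kind of energy and the level of theory? As drawn in `FC(F)(F)[C:2](=[CH2:6])/[C:7](F)=[CH:3]\[CH3:5]>>FC(F)(F)/[C:2]([CH3:6])=[C:7](\F)[CH:3]=[CH2:5]`, the hydrogen H5 sits on the methyl carbon C5, which is attached to C3. C3 is doubly bonded to C7, and C7 bears a fluorine. C7 is joined to C2, which carries the trifluoromethyl group and is doubly bonded to the methylene carbon C6. The H5-C5 bond breaks and the H5-C6 bond forms. C5-C3 rises to a double bond, and C7-C2 rises to a double bond. C3-C7 drops to a single bond, and C2-C6 drops to a single bond.

The step drawn here, read from left to right, is a [1,5]-sigmatropic hydrogen shift.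

The forecaster reasoned that the breaking carbon-hydrogen bond would be only partly compensated at the transition state. The forecaster assumed that neither the fluorine on C7 nor the trifluoromethyl group on C2 would strongly stabilise that transition state. The forecaster expected the barrier to stay close to that of simple dienes, with a slight upward nudge from the trifluoromethyl group. For the reaction energy, the forecaster reasoned that total alkene substitution would be the same on both sides and that conjugation would remain. It thought the product should gain a slight edge from carrying the fluorine and the trifluoromethyl group on the more substituted alkene. The step should therefore run slightly downhill.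

The setting, unless another is named: electronic energy, ωB97M-V/def2-TZVP//B3LYP-D3(BJ)/def2-SVP, the gas phase, with a barrier measured from the minimum at the reactant end of the path. The calculation finds a barrier that comes to 38.2 kcal/mol above the minimum at the reactant end of the path, in electronic energy at ωB97M-V/def2-TZVP//B3LYP-D3(BJ)/def2-SVP in the gas phase. The blind forecast of 38.0 kcal/mol for the barrier in electronic energy above the minimum at the reactant end of the path at ωB97M-V/def2-TZVP//B3LYP-D3(BJ)/def2-SVP in the gas phase lies 0.2 kcal/mol under the calculated value and counts as a hit.

The next kind of energy brings a barrier that comes to 35.5 kcal/mol above the minimum at the reactant end of the path, in electronic energy with zero-point energy at ωB97M-V/def2-TZVP//B3LYP-D3(BJ)/def2-SVP in the gas phase. Enthalpy comes next, with a barrier that comes to 34.8 kcal/mol above the minimum at the reactant end of the path, in enthalpy at ωB97M-V/def2-TZVP//B3LYP-D3(BJ)/def2-SVP in the gas phase. Free energy then gives a barrier that comes to 36.6 kcal/mol above the minimum at the reactant end of the path, in free energy (harmonic, 1 atm) at ωB97M-V/def2-TZVP//B3LYP-D3(BJ)/def2-SVP in the gas phase. The treatment of low modes after Grimme places each vibration's entropy between that of a harmonic oscillator and that of a free rotor, closer to the rotor the softer the vibration, while zero-point energy and enthalpy stay harmonic. That treatment yields a barrier that comes to 36.3 kcal/mol above the minimum at the reactant end of the path, in free energy (low modes after Grimme, 1 atm) at ωB97M-V/def2-TZVP//B3LYP-D3(BJ)/def2-SVP in the gas phase. The change of standard state gives a barrier that comes to 36.6 kcal/mol above the minimum at the reactant end of the path, in free energy (harmonic, 1 M) at ωB97M-V/def2-TZVP//B3LYP-D3(BJ)/def2-SVP in the gas phase. Its counterpart with the treatment of low modes is a barrier that comes to 36.3 kcal/mol above the minimum at the reactant end of the path, in free energy (low modes after Grimme, 1 M) at ωB97M-V/def2-TZVP//B3LYP-D3(BJ)/def2-SVP in the gas phase.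

The level of theory is the remaining thing to vary. The barrier in electronic energy above the minimum at the reactant end of the path in the gas phase, always with the saddle point and the minima on both sides as optimised at B3LYP-D3(BJ)/def2-SVP, comes to 33.6 kcal/mol at B3LYP-D3(BJ)/def2-SVP, 37.6 kcal/mol at M06-2X/6-31G(d), 32.8 kcal/mol at PBE0-D3(BJ)/def2-TZVP and 38.2 kcal/mol at ωB97M-V/def2-TZVP. Starting from the level of the geometries, from B3LYP-D3(BJ)/def2-SVP to M06-2X/6-31G(d)//B3LYP-D3(BJ)/def2-SVP the barrier, counted from the minimum at the reactant end of the path, rises by 4.0 kcal/mol; both barriers are in electronic energy in the gas phase. In the other comparison, from B3LYP-D3(BJ)/def2-SVP to PBE0-D3(BJ)/def2-TZVP//B3LYP-D3(BJ)/def2-SVP the barrier, counted from the minimum at the reactant end of the path, moves by 0.8 kcal/mol: the two values count as about the same; both barriers are in electronic energy in the gas phase.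

Where does the step lead? The step ends with a 0.5 kcal/mol reaction energy between the minima at the two ends of the path, in electronic energy at ωB97M-V/def2-TZVP//B3LYP-D3(BJ)/def2-SVP in the gas phase. The blind forecast of -2.0 kcal/mol for the reaction energy in electronic energy between the minima at the two ends of the path at ωB97M-V/def2-TZVP//B3LYP-D3(BJ)/def2-SVP in the gas phase lies 2.5 kcal/mol under the calculated value. The same two minima show a 0.4 kcal/mol reaction energy between the minima at the two ends of the path, in electronic energy at B3LYP-D3(BJ)/def2-SVP in the gas phase.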